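Reading the phenyl member off the drawing, `c1ccc(-[c:11]2cc[c:3]([O:9][CH2:1][CH:8]=[CH2:4])[cH:2][cH:10]2)cc1>>C1=C[C:11](c2ccccc2)=[CH:10][C@@H:2]([CH2:4][CH:8]=[CH2:1])[C:3]1=[O:9]`, an allyl group sits on O9 and O9 sits on ring carbon C3. The methoxycarbonyloxy member is drawn with the same labels: `COC(=O)O[c:11]1cc[c:3]([O:9][CH2:1][CH:8]=[CH2:4])[cH:2][cH:10]1>>COC(=O)O[C:11]1=[CH:10][C@@H:2]([CH2:4][CH:8]=[CH2:1])[C:3](=[O:9])C=C1`. In both, C1 is the allyl carbon on O9, C4 is the terminal alkene carbon, and C2 is the ring carbon beside C3. O9-C1 breaks and C2-C4 forms, which puts the allyl group on C2 through C4, the allyl double bond moves from C4-C8 to C1-C8, the ring loses its aromaticity, and C3-O9 rises to a double bond in the drawn ketone.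

The one change is the group on C11: phenyl in one member, methoxycarbonyloxy in the other. C11 is the ring carbon opposite C3. It is joined to C10 and C10 is joined to C2, so C11 lies two bonds from C2, and the varied group hangs on C11.

From these structures the forecaster reasoned that a group on C11 could help by sharing electron density into the developing diene-ketone system. It thought phenyl would do this through extended conjugation. It reasoned that the ester carbonyl would pull the lone pair of the linking oxygen away. The forecaster concluded that the phenyl member should have the slightly lower barrier. It judged that a group this remote should make only a small difference. The forecaster expected the two barriers to be about the same.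

Unless something else is named, an energy here is an electronic energy at ωB97M-V/def2-TZVP on geometries from B3LYP-D3(BJ)/def2-SVP in the gas phase and a barrier is counted from the reactant at its lowest located minimum. On the two barriers, the blind forecast that the two barriers would come out about the same does not hold: the barrier in electronic energy above the reactant at its lowest located minimum at ωB97M-V/def2-TZVP//B3LYP-D3(BJ)/def2-SVP in the gas phase for the methoxycarbonyloxy member, 44.0 kcal/mol, is lower than that for the phenyl member, 45.3 kcal/mol. Set side by side, the barrier in electronic energy above the reactant at its lowest located minimum at ωB97M-V/def2-TZVP//B3LYP-D3(BJ)/def2-SVP in the gas phase of the methoxycarbonyloxy member lies 1.3 kcal/mol below that of the phenyl member. The blind forecast of 0.7 kcal/mol for the gap between the two barriers in electronic energy above the reactant at its lowest located minimum at ωB97M-V/def2-TZVP//B3LYP-D3(BJ)/def2-SVP in the gas phase came out 0.6 kcal/mol too small.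

Now the transition states. The six atoms C2, C3, O9, C1, C8 and C4 make the ring there, and it is a boat in both members, those atoms lying roughly as in the boat form of cyclohexane. The charges are IAO charges and the bond orders are of Wiberg's kind, in the IAO basis, at B3LYP-D3(BJ)/def2-SVP. The bond to ask about next is C2-C4, the one at the ring, then O9-C1, then the charges on the reacting atoms. The two members are about the same in the C2-C4 distance, the O9-C1 distance, the charge on C2, the charge on O9, the charge on C1 and the charge on C4, all at the transition state. Taking each member bond by bond, at the transition state of the phenyl member, C2-C4 is less advanced than O9-C1, and O9-C1 is further along than C2-C4 at the transition state of the methoxycarbonyloxy member. As for the position on the path, the transition state is central in both members.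

The step ends at the drawn ring ketone with the allyl group on C2. The reaction energy in electronic energy between the reactant and the product, each at its lowest located minimum at ωB97M-V/def2-TZVP//B3LYP-D3(BJ)/def2-SVP in the gas phase for the phenyl member, 9.4 kcal/mol, and that for the methoxycarbonyloxy member, 8.8 kcal/mol, are about the same.

Two barriers remain for these notes, and the calculation has a barrier of 37.9 kcal/mol in electronic energy above the reactant at its lowest located minimum at B3LYP-D3(BJ)/def2-SVP in the gas phase for the phenyl member. Its partner is a barrier of 36.9 kcal/mol in electronic energy above the reactant at its lowest located minimum at B3LYP-D3(BJ)/def2-SVP in the gas phase for the methoxycarbonyloxy member.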